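`O=C/[C:3](=[CH:4]\CCCC[CH:5]=[CH2:7])[CH:1]=[CH2:9]`

Note to self: start from the drawing, then walk the path. The aldehyde group sits on C3, so it stands next to both C4 and C1. C1 is doubly bonded to C9, a methylene end. C4 is doubly bonded to C3 and carries a chain of four methylene groups. That chain leads to C5, which is doubly bonded to C7, another methylene end. The whole step, labels included, is `O=C/[C:3](=[CH:4]\CCCC[CH:5]=[CH2:7])[CH:1]=[CH2:9]>>O=C[C:3]1=[CH:1][CH2:9][CH2:7][C@H:5]2CCCC[C@H:4]21`.

As drawn, from left to right, this step is an intramolecular Diels-Alder reaction.

Two bonds form, C4-C5 and C9-C7. C3-C1 rises to a double bond, while C4-C3, C1-C9 and C5-C7 each drop to a single bond. The product as drawn holds two fused six-membered rings. The transition state on this path is cis.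

From the structures the forecaster reasoned that the aldehyde group on C3 would give only a weak electronic bias with a plain terminal alkene as partner. It judged that the tether would also impose a cost in the transition state. The forecaster inferred a value for the barrier from these two points. The forecaster argued that the tether would restrict C4 and C5 and that the aldehyde group would make C9 the more nucleophilic terminus. C9-C7 should therefore change before C4-C5. The transition state should be central, and the path should run in a single stage through it.

On to the calculation: unless something else is named, an energy here is an electronic energy at B3LYP-D3(BJ)/def2-SVP in the gas phase and a barrier is counted from the minimum at the reactant end of the path. Also for later reference, the bond orders are of Wiberg's kind, in the IAO basis.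

Where does the transition state lie? The transition state is reached at 44% of the stretch of the path in which the bonds change. The blind forecast that the transition state would be central does not hold: the two forming bonds have made 35% of their change in bond order at the transition state, on average: by that measure (under 40% early, over 60% late) it is early; where it lies on the way, in per cent of the stretch, is another measure.

How high is the climb to it? The calculation comes to a barrier that comes to 24.2 kcal/mol in electronic energy above the minimum at the reactant end of the path at ωB97M-V/def2-TZVP//B3LYP-D3(BJ)/def2-SVP in the gas phase. Beside it stands a barrier that comes to 18.9 kcal/mol in electronic energy above the minimum at the reactant end of the path at B3LYP-D3(BJ)/def2-SVP in the gas phase. The blind forecast of 26.0 kcal/mol for the barrier in electronic energy above the minimum at the reactant end of the path at B3LYP-D3(BJ)/def2-SVP in the gas phase came out 7.1 kcal/mol too high.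

On the shape of the path, the blind forecast that the path would run in one stage holds: the path has a single stage.

Do C4-C5 and C9-C7 change together or one after the other? The forecast that C9-C7 would change before C4-C5 along the path stays open: the calculation does not settle it. C4-C5 reaches half of its change at 54% of the stretch of the path in which the bonds change; C9-C7 reaches half of its change at 52% of that stretch.

Beyond the transition state, look at C4-C5 and C9-C7 again: the point at 50% of the stretch of the path in which the bonds change has an electronic energy at B3LYP-D3(BJ)/def2-SVP in the gas phase of 18.1 kcal/mol above the minimum at the reactant end of the path, with 2.25 Å for C4-C5 (bond order 0.43), 2.15 Å for C9-C7 (0.47). Then, for the same C4-C5 and C9-C7, the point at 98% of that stretch has an energy of -26.0 kcal/mol, with 1.72 Å for C4-C5 (bond order 0.91), 1.61 Å for C9-C7 (0.97).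

The path goes on beyond the point at 98% of that stretch: the energy there is still 17.8 kcal/mol above the minimum at the product end of the path. The step comes to a -43.8 kcal/mol reaction energy in electronic energy between the minima at the two ends of the path at B3LYP-D3(BJ)/def2-SVP in the gas phase.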